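I read this the way I read any proposed step at the board, beginning with what the forecaster had in hand: the drawn structures and the list of bonds that change, and no number of any kind from the calculation. The step as drawn is `c1ccccc1-c1cc(ccc1)-c1c([CH:9]=[O:10])cccc1.[CH:2](=[CH:8]/[N:6]1[C@@H](CCC1)[C:7](=O)[OH:3])/C>>c1ccc(cc1)-c1cccc(-c2ccccc2[C@H:9]([C@H:2](/[CH:8]=[N+:6]2/[C@H]([C:7](=O)[O-:3])CCC2)C)[OH:10])c1`.

The drawing shows an addition of a proline enamine to an aldehyde.

The aldehyde group of the substrate sits on a benzene ring, next to the bond to a second benzene ring, and that second ring carries a third. The proline ring of the enamine has five atoms and bears the acid group. Between the two sides of the drawing, C9-C2 and O10-H3 form and H3-O3 breaks. C8-C2 and O10-C9 become single bonds and N6-C8 becomes a double bond. In the product N6 carries a positive charge and the carboxylate group a negative one.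

The forecaster reasoned that C2 would attack C9 while the acid delivered H3 to O10. The forecaster thought that charge separation would be costly in the gas phase. It reasoned that the proton transfer would make the step feasible, because it would neutralise the alkoxide as it formed. The forecaster expected the ortho biaryl group and the methyl group on C2 to cost a little. The forecaster judged the enamine a strong donor, and it guessed a figure for the barrier on that ground.

For the proton, the forecaster reasoned that carbon-carbon bond formation should govern the transition state, with H3 moving in concert. The forecaster thought an alkoxide much more basic than a carboxylate, and it expected H3 to move toward O10 as negative charge gathered there. The forecaster expected H3 to remain somewhat closer to O3 in the transition state. It also expected H3-O3 to be stretched clearly beyond a normal acid hydroxyl length.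

Both geometries and energies are those of OrbMol v2, a neural network potential.

Gas-phase electronic energy is meant, counted from the two partners' complex.

The calculation returns a 15.1 kcal/mol barrier. The blind guess of 12.0 kcal/mol for the barrier turned out 3.1 kcal/mol too low. The product comes with a reaction energy of 2.1 kcal/mol, from start to end of the path. Only one starting arrangement and conformer of the partners was followed.

Now the geometry of the saddle point, bond by bond. The bond orders are Wiberg values, computed with GFN2-xTB.

The new carbon-carbon link comes out with C9-C2 at 1.89 Å at the transition state, to be set beside C9-C2 measuring 1.58 Å at the product end of the path. The optimised saddle point shows C9-C2 with a bond order of 0.49 in the transition state. Around the enamine nitrogen it shows C8-C2 with a bond order of 1.30 and N6-C8 with a bond order of 1.46. The aldehyde oxygen and the acid group give O10-C9 with a bond order of 1.34 and O3-C7 with a bond order of 1.29.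

That leaves the proton, and its bond to the acid oxygen comes next. The saddle point has H3-O3 with a bond order of 0.55. The acid group in the reactant has H3-O3 at 0.98 Å at the reactant end, and the computed saddle point has H3-O3 of length 1.10 Å at the transition state. The forecast of 1.12 Å for H3-O3 turned out 0.02 Å too long.

On the aldehyde side, the computed saddle point has O10-H3 with a bond order of 0.27. The alcohol group of the product has O10-H3 at 0.99 Å at the path's end, and the saddle point has an O10-H3 length of 1.33 Å in the transition structure. The guess of 1.36 Å for O10-H3 proved 0.03 Å too long. The potential was trained to match ωB97M-V with def2-TZVPD. To match DFT on similar steps, the energy of the saddle point was lowered by three tenths of a kcal/mol. Zero-point energy is left out of the electronic energies, while a hydrogen moves in this step.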